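`C[C:6]1=[CH:5]CC[CH:3]=[CH:2]1.O=[N+]([O-])[C:9]#[C:4]C(F)(F)F>>C[C:6]1=[CH:2][C@@H:3]2CC[C@H:5]1[C:9]([N+](=O)[O-])=[C:4]2C(F)(F)F`

`Cl[C:6]1=[CH:5]CC[CH:3]=[CH:2]1.O=[N+]([O-])[C:9]#[C:4]C(F)(F)F>>O=[N+]([O-])[C:9]1=[C:4](C(F)(F)F)[C@H:3]2CC[C@@H:5]1[C:6](Cl)=[CH:2]2`

Taken from left to right as drawn, each of the two reactions is a Diels-Alder reaction with an alkyne as the dienophile.

Single change between the two: the methyl member has a methyl group on C6 where the chloro member has a chlorine atom. The rest of the drawing is shared, so one account covers both. Left-hand side, two molecules: a six-membered carbon ring with the double bonds C5-C6 and C2-C3, linked through C6-C2, plus an alkyne with the triple bond C9-C4, a nitro group on C9 and a trifluoromethyl group on C4. Right-hand side, one bicyclic molecule. New bonds: C5-C9 and C3-C4. C9 and C4 now bridge C5 and C3, and a new six-membered ring closes through C5, C9, C4, C3, C2 and C6. No link between two atoms is gone outright; what is gone is multiple-bond character. C5-C6 drops to a single bond, and so does C2-C3. C9-C4 drops from triple to double. C6-C2 rises to a double bond.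

Now the changed group. On both sides it sits on C6, directly on an atom whose bonds change: the double bond at C6 runs to C5 on the left and to C2 on the right. C6 takes neither new bond. It is next to C5, one end of C5-C9, and on the right C5 stands between C6 and C9, the carbon with the nitro group.

What is compared throughout is the electronic reaction energy in the gas phase; either member's reaction energy is a difference between the separate, relaxed molecules of the two sides: right-hand side less left-hand side; a difference of 1.0 kcal/mol or less is too close to call; above that, the lower reaction energy is the more negative or less positive one; the same structures, those optimised at B3LYP-D3(BJ)/def2-SVP, are used at both levels.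

The reaction energies at M06-2X/def2-TZVP are -73.6 kcal/mol (the methyl member) and -71.0 kcal/mol (the chloro member): the methyl member is lower in reaction energy by 2.6 kcal/mol.

Taken at ωB97M-V/def2-TZVP, the reaction energy is -77.1 kcal/mol in the methyl member's case and -74.6 kcal/mol in the chloro member's; the methyl member's reaction energy is the lower of the two, by 2.5 kcal/mol.

The chloro member's reaction energy less the methyl member's equals the energy of an exchange on paper, in which the chloro member's reaction runs forwards and the methyl member's backwards.

The step from M06-2X/def2-TZVP to ωB97M-V/def2-TZVP changes the reaction energy of the methyl member by -3.5 kcal/mol and that of the chloro member by -3.6 kcal/mol; the difference was +2.6 kcal/mol and becomes +2.5 kcal/mol: a change of 0.1 kcal/mol.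

In this class, where 112 pairs of 157 reactions are counted, the median sizes are 3.9 kcal/mol for the shift of a reaction energy and 0.2 kcal/mol for the change of a difference; in eight pairs out of ten the change stays at 0.5 kcal/mol or less; for the 89 pairs that can be ranked at M06-2X/def2-TZVP, the ranking at ωB97M-V/def2-TZVP is the same in 83, reversed in none and too close to call in 6; this pair is one of the pairs counted for the class.

For a pair of the class that was not counted, the difference at M06-2X/def2-TZVP serves as the estimate at ωB97M-V/def2-TZVP, to within 0.5 kcal/mol eight times out of ten; the ranking is kept in 83 of 89 ranked pairs; single reaction energies are shifted at least twice as much, 3.9 kcal/mol against 0.2 kcal/mol in the median; the accuracy of either level is not what these counts test.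

Carried over unchanged, this pair's difference would be off by 0.1 kcal/mol, within the 0.5 kcal/mol allowed; the methyl member stays the lower member, at M06-2X/def2-TZVP and at ωB97M-V/def2-TZVP.

How often such an estimate holds was counted on some computed cases of the class; for further cases it may hold less often.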